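`C[N:5]=[C:1]=[N:10]c1cccc(Cl)c1.[O:4]=[CH:3][OH:7]`

N10-H7, C1-O4 and O7-H7 are the bonds to be made and broken, and you can sort them once you have the reaction in front of you: `C[N:5]=[C:1]=[N:10]c1cccc(Cl)c1.[O:4]=[CH:3][OH:7]>>C/[N:5]=[C:1](/[NH:10]c1cccc(Cl)c1)[O:4][CH:3]=[O:7]`. As drawn, from left to right, this step is an addition of a carboxylic acid to a carbodiimide over a ring of six, giving the O-acylisourea. What stands on the left? Two molecules. The first is the carbodiimide, and its central carbon, C1, is the atom that takes up the new oxygen. A methyl group sits on N5, and N10 carries a phenyl ring with a chlorine meta to that nitrogen. The second molecule is formic acid, with O4 as its carbonyl oxygen and O7 as the hydroxyl oxygen that holds H7. What stands on the right? One molecule, the O-acylisourea, with a formyl group on O4. Which bonds are new? C1-O4 forms, so the carbonyl oxygen of the acid now links C1 to C3. N10-H7 forms as well, and the hydrogen from O7 now sits on N10. Which bond is gone? O7-H7 breaks. And what of the bonds that are drawn differently on the two sides, yet stand on both? N10-C1 drops to a single bond, O4-C3 drops to a single bond, and C3-O7 rises to a double bond. Everything here is at B3LYP-D3(BJ)/def2-SVP in the gas phase, the geometries and harmonic frequencies too; the two reaction energies told here are taken between the separate, relaxed molecules of the two sides, as the product side's energy less the reactant side's; the class is one in which two molecules become one; each species counts as an ideal gas at 1 atm, 298.15 K; what is called the entropy term is minus the temperature times the change of entropy: plus where entropy is lost, minus where it is gained. For this step the calculation gives a reaction energy of -19.1 kcal/mol in electronic energy and of -3.9 kcal/mol in free energy: its correction is +15.2 kcal/mol. +13.1 kcal/mol is the entropy term by itself: two freely moving molecules have become one, which trades translation and rotation for vibration; beside the entropy term stands +2.1 kcal/mol of zero-point energy and thermal enthalpy. Taking every class together, over 30,148 computed steps in which two molecules become one, none larger than 28 non-hydrogen atoms, the correction has a median of +18.1 kcal/mol, and four in five lie between +16.0 kcal/mol and +19.8 kcal/mol; so the rule by the count of molecules reads, for a step of no known class: its electronic reaction energy plus 18.1 kcal/mol, with 2.1 kcal/mol as the margin. That count is mostly of cycloadditions, though, and a whole class of any kind can lie outside its margin, often at about 15 kcal/mol. Within the class, over 71 counted steps, the correction has its median at +15.3 kcal/mol; +14.6 kcal/mol to +16.4 kcal/mol holds four of five; this step's own correction lies inside that range. The class's rule gives a further step's reaction energy in free energy as its electronic reaction energy plus 15.3 kcal/mol, and its margin is 1.1 kcal/mol (that range's widest reach from the median: at least four in five of the counted corrections are inside that margin); both margins are on the correction between the two kinds of energy, neither on the level's own error. Worked on this step, the rule by the count of molecules gives -1.0 kcal/mol; the calculation has -3.9 kcal/mol; the two lie 2.9 kcal/mol apart, outside the count's margin of 2.1 kcal/mol. By the class's median, -19.1 kcal/mol plus 15.3 kcal/mol, the estimate for this step is -3.8 kcal/mol: a gap of 0.1 kcal/mol to the computed -3.9 kcal/mol, inside the class's margin of 1.1 kcal/mol; here the class's rule comes nearer.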